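The groups around the reacting atoms can be read straight from the drawing: `C[BH-:4](C)[O+:1]=[C:8]1CCCC1>>C[B:4](C)[O:1][CH:8]1CCCC1`. The step drawn here, read from left to right, is a hydride shift from boron to carbon in the Lewis adduct of a borane and a carbonyl compound.

Boron B4 carries two methyl groups and the hydrogen H4, and its fourth bond goes to the oxygen O1. The drawing gives B4 a formal negative charge. O1 carries a formal positive charge, with a single bond to B4 and a double bond to C8. C8 is a ring carbon and has no hydrogen of its own in the reactant. Besides O1, it is bonded to two methylene groups of a saturated carbocycle of five carbons, whose other two members are methylene groups as well. The reactant is thus one molecule: cyclopentanone bound through its oxygen to dimethylborane. Along the chain of atoms, H4 stands two bonds from O1 and three bonds from C8.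

One bond forms and one breaks. The H4-C8 bond forms and the B4-H4 bond breaks, so H4 passes from boron to carbon. C8-O1 drops to a single bond. B4-O1 is drawn as a single bond on both sides of the arrow.

What is new in the product is the hydrogen on C8, which now bears the former H4, O1 and its two ring neighbours. B4 now bears three groups, the two methyls and O1, and the drawing shows no formal charge anywhere in the molecule.

On geometries from B3LYP-D3(BJ)/def2-SVP throughout: electronic energies in the gas phase, with barriers from the reactant at its lowest located minimum. This step's barrier reads 13.2 kcal/mol at B3LYP-D3(BJ)/def2-SVP and 12.2 kcal/mol at ωB97M-V/def2-TZVP, a move by -1.0 kcal/mol. Of its class 151 steps are computed alike: for them that move has a median of -1.7 kcal/mol, and eight of ten lie between -2.6 kcal/mol and -0.8 kcal/mol: this step lies inside that span. What to allow for on a next step of this class computed alike: 0.9 kcal/mol around the barrier at B3LYP-D3(BJ)/def2-SVP with the class's median added, as in eight of ten or more of these steps. For this step the sum is 11.5 kcal/mol and the barrier at ωB97M-V/def2-TZVP 12.2 kcal/mol: 0.7 kcal/mol apart, within the allowance; taken as it is, the barrier at B3LYP-D3(BJ)/def2-SVP misses that at ωB97M-V/def2-TZVP by 1.0 kcal/mol; this step is itself among the 151 steps counted.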